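Notes to self: begin at the reactant end of the path, with every bond still as drawn: `Clc1ccc(-c2cccc([C:9]3=[CH:3][C:1](=[O:6])[C:10](=[O:2])[O:4]3)c2)cc1>>Clc1ccc(-c2cccc([C:9]([CH:3]=[C:1]=[O:6])=[O:4])c2)cc1.[C-:10]#[O+:2]`.

As drawn, from left to right, this step is a loss of carbon monoxide from a furan-2,3-dione to an alpha-oxoketene.

Walk round the reactant, `[O:6]=[C:1]1[CH:3]=[C:9](c2cccc(-c3ccc(Cl)cc3)c2)[O:4][C:10]1=[O:2]`, atom by atom. It has one five-membered ring, made of C9, C3, C1, C10 and O4. C9 is the ring carbon that carries the aryl group. It has a double bond to C3 and a single bond to O4, the ring oxygen. C3 bears one hydrogen and nothing else outside the ring. C1 is a ring carbonyl carbon with O6 on it, bonded to C3 on one side and to C10 on the other. C10 is the other ring carbonyl carbon, with O2 on it, and it is bonded to O4. The two carbonyl groups are therefore neighbours, and C10, O2 and O4 make up an ester group inside the ring.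

The aryl group on C9 is a benzene ring, and it has a para-chlorophenyl group at its meta position. Neither of these two aryl rings has a bond on the list of changes. They ride along on C9 from one end of the path to the other.

Now the changes, read off the two sides of the arrow. Two bonds break, and no new bond forms between atoms that were unconnected. O4-C10 breaks. C10-C1 breaks. These are the two ring bonds at C10, so that carbon departs with O2 as carbon monoxide, `[C-:10]#[O+:2]`, and C10-O2 rises to a triple bond.

The remaining four ring atoms open out into a chain, `[O:6]=[C:1]=[CH:3][C:9](=[O:4])c1cccc(-c2ccc(Cl)cc2)c1`. O4-C9 rises to a double bond, which turns C9 into a ketone carbon, and the aryl group stays on it. C3-C9 drops to a single bond. C1-C3 rises to a double bond. C3 keeps its hydrogen. C1 is drawn with a double bond to O6 on both sides of the arrow, and in the product it also has its double bond to C3, which makes up the ketene end of the chain.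

At B3LYP-D3(BJ)/def2-SVP in the gas phase: electronic energies, counted from the minimum at the reactant end of the path; a bond's progress is the share made of its change in Wiberg bond order between the path's two ends.

28.4 kcal/mol up to the saddle point, +19.2 kcal/mol from end to end of the path.

At the saddle point O4-C10 measures 2.07 Å (bond order 0.25) and C10-C1 measures 2.08 Å (bond order 0.36).

The 158 steps of its class, computed alike, have a median of 69% for how far the two breaking bonds have come at the saddle point, and eight of ten lie between 65% and 74%; here it is 67% on the mean: this step lies inside that span.

These steps split at their median reaction energy, +18.8 kcal/mol: the less uphill half has its saddle points at a median of 67%, the other half at 72%: in this class the bonds have come less far at the saddle points of the less uphill steps; this step is of the more uphill half.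

Beside two other classes computed alike, from the most downhill on, each with its median reaction energy and the median of how far the bonds have come at its saddle points: 1,461 steps of the kind a 1,3-dipolar cycloaddition of a nitrile oxide to an alkene: -34.6 kcal/mol, 26%; 97 steps of the kind a transfer of two hydrogens from an amine borane to a carbonyl group: -15.3 kcal/mol, 38%; this step's own class, 158 steps: +18.8 kcal/mol, 69%.

Of every 100 steps of this step's class 78 have the bond in O4-C10's place further along at the saddle point, 0 the one in C10-C1's place, and in 22 the two are level or no call can be made; in this step O4-C10 is the further along.

Within 5 points of the median of this step's class: there lie eight of ten or more of its steps, and so much a next step of the class has to allow for; less far the less uphill that next step is. At the more reliable ωB97M-V/def2-TZVP the median reaction energy for the 1,3-dipolar cycloaddition of a nitrile oxide to an alkene would be about -45 kcal/mol in place of -34.6 kcal/mol.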